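Question: for the ring closure `F/[CH:9]=[CH:7]\[CH:4]=[CH:5]/[CH:6]=[CH2:2]>>F[C@@H:9]1[CH2:2][CH:6]=[CH:5][CH:4]=[CH:7]1`, how high is the barrier, how long is C2-C9 at the saddle point, and where along the path does that saddle point lie?

The forecaster could see the drawn structures, the list of bonds that change, and the level and medium of the calculation. It could see no energy, no optimised geometry, no bond order and no charge. The structures themselves say this. The reactant `[CH2:2]=[CH:6]/[CH:5]=[CH:4]\[CH:7]=[CH:9]/F` is an open chain of six carbon atoms with three double bonds, and the fluorine stands on the end carbon C9. The other end of the chain is the methylene carbon C2. In the product `F[C@H:9]1[CH:7]=[CH:4][CH:5]=[CH:6][CH2:2]1` these two ends are joined, so a six-membered ring has closed. C2-C9 forms. C2-C6, C5-C4 and C7-C9 each drop to a single bond, while C6-C5 and C4-C7 each rise to a double bond. The fluorine ends up on a saturated ring carbon.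

From this the forecaster reasoned toward three answers. It expected the barrier to lie close to that of the same triene without fluorine. The forecaster thought that the fluorine on an end carbon might take a little off that value. The forecaster argued that C9 would be turning tetrahedral on the way to the ring, and it thought that a fluorine on such a carbon would help somewhat. For the new bond it expected a long partial contact at the saddle point, since in the forecaster's view the double bonds would be only partly reorganised there. As to the place on the path, the forecaster judged that the energy released by the closure would be limited and that the new bond would still be long. The forecaster concluded that the saddle point should be central.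

Now the geometry. The optimised saddle point has a single imaginary frequency of 590i cm-1 and a C2-C9 distance of 2.26 Å at the transition state, against a C2-C9 distance of 1.53 Å at the product end of the path. The blind forecast of 2.20 Å for C2-C9 at the transition state was 0.06 Å too short, which counts as a hit.

The question of height needs a convention: what follows is electronic energy at ωB97M-V/def2-TZVP on geometries from B3LYP-D3(BJ)/def2-SVP in the gas phase wherever nothing else is named, with each barrier counted from the reactant at its lowest located minimum. With other functionals and basis sets on the same structures, the calculation finds a 31.3 kcal/mol barrier in electronic energy above the reactant at its lowest located minimum at B3LYP-D3(BJ)/def2-SVP in the gas phase and a 32.0 kcal/mol barrier in electronic energy above the reactant at its lowest located minimum at M06-2X/6-31G(d)//B3LYP-D3(BJ)/def2-SVP in the gas phase. A continuum solvent was tried as well: going from the gas phase to the SMD (solvation model based on density) continuum model of acetonitrile at B3LYP-D3(BJ)/def2-SVP, in electronic energy, moves the barrier, counted from the reactant at its lowest located minimum, by 0.4 kcal/mol, which counts as about the same. The closure as a whole comes with a -20.6 kcal/mol reaction energy in electronic energy between the separate, relaxed molecules of the two sides at ωB97M-V/def2-TZVP//B3LYP-D3(BJ)/def2-SVP in the gas phase. The climb to the saddle point comes out as a 33.0 kcal/mol barrier in electronic energy above the reactant at its lowest located minimum at ωB97M-V/def2-TZVP//B3LYP-D3(BJ)/def2-SVP in the gas phase. On the height, then, the blind forecast of 28.0 kcal/mol for the barrier in electronic energy above the reactant at its lowest located minimum at ωB97M-V/def2-TZVP//B3LYP-D3(BJ)/def2-SVP in the gas phase was 5.0 kcal/mol too low.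

There remains the place of the saddle point on the path, and for that the bonds are followed one by one; the charges are IAO charges and the bond orders are of Wiberg's kind, in the IAO basis, at B3LYP-D3(BJ)/def2-SVP. As to the course of the closure, the path runs in one stage. The new bond shows a bond order of 0.40 for C2-C9 at the transition state. The two bonds that become double in the ring show a bond order of 1.41 for C6-C5 and a bond order of 1.41 for C4-C7. The three bonds drawn double in the chain show a bond order of 1.50 for C2-C6, a bond order of 1.44 for C5-C4 and a bond order of 1.44 for C7-C9. Counted along its own change, C2-C9 has made 39% of its change in bond order. Concerning the position, the blind forecast that the transition state would be central does not hold: the transition state is early.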